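`[CH:8]#[N+:9][NH-:1].CCOC(=O)[C:6]1=[CH:3]CCCC1`

Can you find the bonds to be made, C8-C6 and N1-C3, and is any bond to be broken? Read the reaction: `[CH:8]#[N+:9][NH-:1].CCOC(=O)[C:6]1=[CH:3]CCCC1>>CCOC(=O)[C@@:6]12CCCC[C@@H:3]1[NH:1][N:9]=[CH:8]2`. The step drawn here, read from left to right, is a 1,3-dipolar cycloaddition of a nitrile imine to an alkene. What is the molecule on the left? In the nitrile imine, C8 carries one hydrogen and a triple bond to N9, N9 carries the formal positive charge, and N1, bonded to N9, carries one hydrogen and the formal negative charge. What is its partner? It is a six-membered carbocycle with one double bond, C6-C3, where C6 bears an ethyl ester group and C3 bears one hydrogen. The new bond C8-C6 forms at the carbon with the ester group, the new bond N1-C3 forms at the carbon with the hydrogen, and no bond breaks. C6-C3 drops to a single bond, and C8-N9 is drawn triple on the left and double on the right. What comes out? The product has a five-membered ring of C6, C8, N9, N1 and C3, fused through C6-C3 to the six-membered carbocycle, with both C6 and C3 drawn as stereocentres and no formal charges left. Every barrier is taken from the separated molecules; all barriers rest on electronic energies from B3LYP-D3(BJ)/def2-SVP; the geometries are those optimised in the gas phase, and a solvent model enters by single-point energies on them. From the gas phase to a conductor-like polarizable continuum model of acetonitrile this step's barrier goes from 4.2 kcal/mol to 6.6 kcal/mol: a change of +2.4 kcal/mol. Across the 217 steps counted in this class, the shift of the barrier has +2.2 kcal/mol as its median and +1.4 kcal/mol to +3.0 kcal/mol as the span of eight in ten; this step belongs to those counted and lies within that span. With a further step of the class in view, its barrier in the gas phase plus 2.2 kcal/mol stands for the one in the conductor-like model of acetonitrile, plus or minus 0.8 kcal/mol, the span's greatest distance from the median; the margin tells how well the one medium's barrier can stand in for the other's, nothing on the continuum model's accuracy. Taking this step as the case, 4.2 kcal/mol plus 2.2 kcal/mol is 6.4 kcal/mol; in the conductor-like model of acetonitrile the calculation finds 6.6 kcal/mol, a distance of 0.2 kcal/mol, inside the margin; without the 2.2 kcal/mol of the rule the gap is 2.4 kcal/mol.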